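In the step `FC(F)(F)O/[C:8](=[CH:3]\COC[CH:9]=[CH2:7])[CH:6]=[CH2:1]>>FC(F)(F)O[C:8]1=[CH:6][CH2:1][CH2:7][C@H:9]2COC[C@H:3]21`, the trifluoromethoxy group sits on C8, which is bonded to C3 and C6. C6 is double-bonded to the terminal methylene C1, and C8 is double-bonded to C3. From C3, a methylene, an ether oxygen and a second methylene run to C9, which is double-bonded to the terminal methylene C7. The step drawn here, read from left to right, is an intramolecular Diels-Alder reaction. Two bonds form, C3-C9 and C1-C7. C8-C6 rises to a double bond, while C3-C8 drops to a single bond, C6-C1 drops to a single bond and C9-C7 drops to a single bond. The product holds a five-membered ring with the oxygen in it, fused to a six-membered all-carbon ring.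

The forecaster reasoned that neither reacting partner was strongly activated. It thought that the trifluoromethoxy group would create no strong donor-acceptor match with the vinyl group. The tether was thought to lower the entropic cost and to preorganize the two ends. The short link should also cost some energy on the way to the saddle point. Leaving the extended conformer for the folded arrangement should add a further cost. For the overall step, the forecaster expected a strong release of energy, since two carbon-carbon pi bonds would become two sigma bonds. It reasoned that the new fused rings and the lost conjugation would temper that release.

The setting, unless another is named: electronic energy, ωB97M-V/def2-TZVP//B3LYP-D3(BJ)/def2-SVP, the gas phase, with a barrier measured from the reactant at its lowest located minimum. The calculation finds a 25.7 kcal/mol barrier in electronic energy above the reactant at its lowest located minimum at ωB97M-V/def2-TZVP//B3LYP-D3(BJ)/def2-SVP in the gas phase. The blind forecast of 26.0 kcal/mol for the barrier in electronic energy above the reactant at its lowest located minimum at ωB97M-V/def2-TZVP//B3LYP-D3(BJ)/def2-SVP in the gas phase came out 0.3 kcal/mol too high, which counts as a hit.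

Level after level on the same structures (the saddle point and the minima on both sides, from B3LYP-D3(BJ)/def2-SVP), the barrier in electronic energy above the reactant at its lowest located minimum in the gas phase reads 19.4 kcal/mol at B3LYP-D3(BJ)/def2-SVP, 25.5 kcal/mol at B3LYP/6-31G(d), 18.8 kcal/mol at B3LYP-D3(BJ)/6-31G(d), 25.6 kcal/mol at M06-2X/def2-TZVP and 25.7 kcal/mol at ωB97M-V/def2-TZVP. Each shift below is counted from the level of the geometries. Set against B3LYP-D3(BJ)/def2-SVP, B3LYP/6-31G(d)//B3LYP-D3(BJ)/def2-SVP raises the barrier, counted from the reactant at its lowest located minimum, by 6.1 kcal/mol; both barriers are in electronic energy in the gas phase. In the same comparison, set against B3LYP-D3(BJ)/def2-SVP, M06-2X/def2-TZVP//B3LYP-D3(BJ)/def2-SVP raises the barrier, counted from the reactant at its lowest located minimum, by 6.2 kcal/mol; both barriers are in electronic energy in the gas phase. Likewise, set against B3LYP-D3(BJ)/def2-SVP, B3LYP-D3(BJ)/6-31G(d)//B3LYP-D3(BJ)/def2-SVP moves the barrier, counted from the reactant at its lowest located minimum, by 0.6 kcal/mol: the two values count as about the same; both barriers are in electronic energy in the gas phase.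

Next comes the end of the path. The step shows a reaction energy that comes to -40.8 kcal/mol in electronic energy between the minima at the two ends of the path at B3LYP-D3(BJ)/def2-SVP in the gas phase. The path closes with a reaction energy that comes to -44.2 kcal/mol in electronic energy between the minima at the two ends of the path at ωB97M-V/def2-TZVP//B3LYP-D3(BJ)/def2-SVP in the gas phase. The step also has a reaction energy that comes to -42.6 kcal/mol in electronic energy between the reactant and the product, each at its lowest located minimum at ωB97M-V/def2-TZVP//B3LYP-D3(BJ)/def2-SVP in the gas phase. The blind forecast of -36.0 kcal/mol for the reaction energy in electronic energy between the reactant and the product, each at its lowest located minimum at ωB97M-V/def2-TZVP//B3LYP-D3(BJ)/def2-SVP in the gas phase came out 6.6 kcal/mol too high.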